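`[CH:9]1=[CH:6][CH2:2][N:4]=[N:7][CH2:1]1>>[CH:9]([CH:6]=[CH2:2])=[CH2:1].[N:4]#[N:7]`

`c1cncc([C:6]2=[CH:9][CH2:1][N:7]=[N:4][CH2:2]2)c1>>c1cncc([C:6]([CH:9]=[CH2:1])=[CH2:2])c1.[N:4]#[N:7]`

Taken from left to right as drawn, each of the two reactions is a retro-Diels-Alder loss of dinitrogen from a 3,6-dihydropyridazine to a diene.

Common to the hydrogen member and the 3-pyridyl member: the left-hand side is one molecule, a six-membered ring of four carbons and two adjacent nitrogens, and the right-hand side is two molecules, an open-chain diene and dinitrogen. Going round the ring, the atoms run C1, C9, C6, C2, N4, N7, with double bonds between C6 and C9 and between N4 and N7. Gone on the right: C2-N4 and C1-N7 break, which opens the ring and releases both nitrogens as one molecule. New on the right: C2-C6 rises to a double bond, C9-C1 rises to a double bond, and N7-N4 rises to a triple bond, while C6-C9 drops to a single bond. C1 and C2 end up as the two methylene ends of the diene. The one changed group stands on C6: a hydrogen in the hydrogen member, a 3-pyridyl ring in the 3-pyridyl member. On the left-hand side, C6 is a ring carbon of the C6-C9 double bond, next to C2, which loses N4. On the right-hand side, C6 is an inner diene carbon, between C2 and C9.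

For both members the reaction energy is taken between the separate, relaxed molecules of the two sides, right-hand side less left-hand side; reactants and products keep the structures optimised at B3LYP-D3(BJ)/def2-SVP, at whichever level their energy is computed; two reaction energies within 1.0 kcal/mol of each other are too close to call; otherwise the more negative one is named as the lower; neither the kind of energy nor the medium changes: each number is an electronic reaction energy in the gas phase.

At B3LYP/def2-SVP the hydrogen member shows a reaction energy of -36.3 kcal/mol, the 3-pyridyl member one of -33.2 kcal/mol; the hydrogen member's reaction energy is the lower of the two, by 3.1 kcal/mol.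

The hydrogen member's reaction energy at B3LYP-D3(BJ)/def2-SVP amounts to -32.3 kcal/mol, the 3-pyridyl member's to -29.8 kcal/mol; the two differ by 2.5 kcal/mol, with the hydrogen member the lower.

Run the 3-pyridyl member's reaction forwards and the hydrogen member's backwards, on paper: the energy of that exchange is the 3-pyridyl member's reaction energy less the hydrogen member's.

Putting B3LYP-D3(BJ)/def2-SVP in place of B3LYP/def2-SVP shifts the hydrogen member's reaction energy by +4.0 kcal/mol and the 3-pyridyl member's by +3.4 kcal/mol; the difference reads +3.1 kcal/mol at B3LYP/def2-SVP and +2.5 kcal/mol at B3LYP-D3(BJ)/def2-SVP and so changes by 0.6 kcal/mol.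

For 315 counted pairs from 253 reactions of the class, this change of level shifts a reaction energy by 4.3 kcal/mol and the difference within a pair by 0.4 kcal/mol, median sizes; in eight pairs out of ten the difference changes by at most 0.9 kcal/mol; a lower member is named at B3LYP/def2-SVP in 237 pairs; at B3LYP-D3(BJ)/def2-SVP that member stays lower in 217, gives way in none, and the call is too close in 20; the pairs counted for the class include this pair.

If a further pair from the class is to be judged, the difference at B3LYP-D3(BJ)/def2-SVP can be put equal to the one at B3LYP/def2-SVP, a rule that is off by 0.9 kcal/mol or less eight times out of ten; in 217 of the 237 ranked pairs the lower member stays the same; single reaction energies are shifted at least twice as much, 4.3 kcal/mol against 0.4 kcal/mol in the median; whether either level is right in itself, these counts do not say.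

The rule, applied to this pair, misses by 0.6 kcal/mol, within the 0.9 kcal/mol allowed; the hydrogen member stays the lower member, at B3LYP/def2-SVP and at B3LYP-D3(BJ)/def2-SVP.

How often such an estimate holds was counted on some computed cases of the class; for further cases it may hold less often.

With the geometries unchanged, a better level, ωB97M-V/def2-TZVP, gives reaction energies of -37.0 kcal/mol for the hydrogen member and -35.6 kcal/mol for the 3-pyridyl member.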